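Start with the groups at the reacting atoms, and read them off the reaction as drawn: `C[C:7]#[N+:3][N-:6]c1ccc([N+](=O)[O-])cc1.COC(=O)[C:4]#[N:8]>>COC(=O)[c:4]1[n:6](-c2ccc([N+](=O)[O-])cc2)[n:3][c:7](C)[n:8]1`. The step drawn here, read from left to right, is a 1,3-dipolar cycloaddition of a nitrile imine to a cyano group. What do you see on the left? The nitrile imine, `C[C:7]#[N+:3][N-:6]c1ccc([N+](=O)[O-])cc1`, has a chain of three atoms at its heart: C7 carries a methyl group, N3 stands between C7 and N6 with a formal plus charge and bears no substituent, and N6 holds a formal minus charge and carries a para-nitrophenyl ring. Its partner, `COC(=O)[C:4]#[N:8]`, is methyl cyanoformate: C4 is bonded directly to the carbonyl carbon of the methyl ester group, and N8 is the end atom of the cyano group, with no substituent on it. And on the right? The product, `COC(=O)[c:4]1[n:8][c:7](C)[n:3][n:6]1-c1ccc([N+](=O)[O-])cc1`, is a triazole, a ring of five atoms, three of them nitrogen and two of them carbon. Which bonds are new? Two bonds form: C7-N8 joins the carbon that bears the methyl group to the cyano nitrogen, and N6-C4 joins the nitrogen that bears the aryl ring to the carbon that bears the ester group. Which bonds are gone? You will find no atom separated from its partner anywhere in the drawing. The formal charges on N3 and N6 are absent from the product. C7-N3 and N8-C4, each drawn triple on the left, stand as bonds of the ring on the right. All energies are electronic energies in the gas phase; a reaction energy is the difference between the separate, relaxed molecules of the two sides; the two levels differ in how the energy is computed, not in the structures: the geometries are those of B3LYP-D3(BJ)/def2-SVP. The reaction energy of this step is -80.2 kcal/mol at B3LYP-D3(BJ)/def2-SVP, -72.5 kcal/mol at B3LYP-D3(BJ)/def2-TZVP, a shift of +7.7 kcal/mol. Within the class, over 76 counted steps, the median shift is +9.0 kcal/mol and eight of ten fall between +8.0 kcal/mol and +10.5 kcal/mol; this step, one of those counted, lies under that span. On a further step of the class, add 9.0 kcal/mol to the value at B3LYP-D3(BJ)/def2-SVP, and the result estimates that step's reaction energy at B3LYP-D3(BJ)/def2-TZVP, with a margin of 1.5 kcal/mol, as far as that span reaches from the median; it is the shift's spread that the margin measures: how near either level comes to the true value is another matter. For this step the rule yields -80.2 kcal/mol plus 9.0 kcal/mol, that is -71.2 kcal/mol, where B3LYP-D3(BJ)/def2-TZVP gives -72.5 kcal/mol, 1.3 kcal/mol away, inside the margin; if the 9.0 kcal/mol is left out, the gap comes to 7.7 kcal/mol; since the margin is the span's longer side, a step beyond the end nearer the median can still lie inside it.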